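A: Start with what sits on the reacting atoms in `C[Si:2](C)(C)[N:6](c1cccc(C#N)c1)[CH:8]=[O:5]`. N6 carries three groups: the trimethylsilyl group through Si2, the formyl carbon C8 with its oxygen O5, and an aryl ring with a cyano group meta to N6.

B: And Si2 itself?

A: Si2 bears three methyl groups, and its fourth bond runs to N6. C8 carries one hydrogen. O5 is bound to C8 alone.

B: Where does it go?

A: On the right stands `C[Si:2](C)(C)[O:5]/[CH:8]=[N:6]/c1cccc(C#N)c1`. Here Si2 sits on O5, and N6, still bearing the aryl ring, is joined to C8 by a double bond.

B: So which bonds change?

A: Si2-O5 forms and Si2-N6 breaks. In the drawing, N6-C8 rises to a double bond and C8-O5 drops to a single bond. The step drawn here, read from left to right, is a 1,3-shift of a silyl group from nitrogen to oxygen.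

B: What would one expect from the structures alone?

A: The forecaster pictured O5 attacking Si2 as the bond to N6 lengthened. It expected a single continuous stage through one transition state.

B: How high would that climb be?

A: The forecaster reasoned that pentacoordinate silicon would be accessible. It thought the cyano group would make the bond from silicon to nitrogen easier to loosen. It guessed its barrier from those two points.

B: And the sequence and the position?

A: The forecaster expected the new bond to oxygen to develop ahead of the rupture of the old bond, because silicon would tolerate the extra coordination. It reasoned that reactant and product would be close in energy, so the transition state should sit near the middle of the path.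

B: Then to the calculation. What does it use?

A: Unless something else is named, an energy here is an electronic energy at B3LYP-D3(BJ)/def2-SVP in the gas phase, and a barrier is counted from the minimum at the reactant end of the path. The charges are IAO charges and the bond orders are of Wiberg's kind, in the IAO basis.

B: Which distances belong to Si2-O5 and Si2-N6 near the start of the stretch?

A: At 1% of the stretch of the path in which the bonds change the electronic energy at B3LYP-D3(BJ)/def2-SVP in the gas phase is 7.6 kcal/mol above the minimum at the reactant end of the path, with Si2-O5 at 2.66 Å (bond order 0.06), Si2-N6 at 1.88 Å (0.69).

B: Where does the transition state lie?

A: The transition state lies at 40% of the stretch of the path in which the bonds change. The blind forecast that the transition state would be central holds: judged by how far the bond changes have come, the transition state is central.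

B: How high does it stand?

A: The calculation gives a 20.0 kcal/mol barrier in electronic energy above the minimum at the reactant end of the path at B3LYP-D3(BJ)/def2-SVP in the gas phase. Beside it stands an 18.5 kcal/mol barrier in electronic energy above the minimum at the reactant end of the path at ωB97M-V/def2-TZVP//B3LYP-D3(BJ)/def2-SVP in the gas phase. On the height of the climb, the blind forecast of 22.0 kcal/mol for the barrier in electronic energy above the minimum at the reactant end of the path at B3LYP-D3(BJ)/def2-SVP in the gas phase was 2.0 kcal/mol too high, which counts as a hit.

B: Do Si2-O5 and Si2-N6 change together or one after the other?

A: Si2-O5 is half changed at 38% of the stretch of the path in which the bonds change, and Si2-N6 is half changed at 45% of that stretch. The blind forecast that Si2-O5 would change before Si2-N6 along the path has the numbers leaning for it: they put Si2-O5 ahead, though not by enough on every measure for a firm call.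

B: And the shape of the path?

A: The forecast that the path would run in one stage holds: the path runs in one stage.

B: What do Si2-O5 and Si2-N6 look like past the transition state?

A: At 75% of the stretch of the path in which the bonds change the electronic energy at B3LYP-D3(BJ)/def2-SVP in the gas phase is 12.3 kcal/mol above the minimum at the reactant end of the path, with Si2-O5 at 1.81 Å (bond order 0.61), Si2-N6 at 2.47 Å (0.13). The point at 75% of that stretch is not the path's end: its energy stands 10.8 kcal/mol above the minimum at the product end of the path. The step has a reaction energy in electronic energy between the minima at the two ends of the path at B3LYP-D3(BJ)/def2-SVP in the gas phase that comes to 1.5 kcal/mol.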